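Notes on one rearrangement, forecast first and calculation second. The forecaster could see the structures, the bonds that change, the level, the medium and what was asked. It could see no number from the calculation, so everything it said had to come from the drawing.

The step as drawn: `C[C:2]([O:9][CH2:4][C:6](c1ccc(C#N)cc1)=[CH2:8])=[S:1]>>C[C:2](=[O:9])[S:1][CH2:8][C:6](c1ccc(C#N)cc1)=[CH2:4]`. As drawn, from left to right, this step is a concerted [3,3] rearrangement of an O-allylic thiono compound to the S-allylic thiolo compound.

Reading the left side: C2 carries a methyl group, a double bond to S1 and a single bond to O9. O9 is joined to C4, C4 is joined to C6, and C6 has a double bond to C8. C6 also carries a benzene ring with a cyano group at the position opposite. Reading the right side: S1 is now bonded to C8, O9 is a carbonyl oxygen on C2, and the carbon-carbon double bond lies between C4 and C6. So S1-C8 forms and O9-C4 breaks in the same step. C2-O9 rises to a double bond and S1-C2 drops to a single bond. On the other arm, C4-C6 rises to a double bond and C6-C8 drops to a single bond.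

Now the forecaster's line of thought. The forecaster reasoned that the driving force should be large. It argued that a carbon-oxygen double bond should be much stronger than a carbon-sulfur double bond, and that sulfur should be comfortable in a single bond. The forecaster concluded that so strongly downhill a step would have an early transition state. The forecaster expected O9-C4 to be only moderately stretched and S1-C8 still long at that point. It thought S1-C8 would be long even when complete. The forecaster thought the ring on C6 would lower the barrier somewhat through conjugation with the developing allyl system. It assumed the cyano group would change that picture only slightly. The forecaster reasoned that the shift would need heating but no catalyst, and that this would fix the height of the barrier.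

On to the calculation, starting with the saddle point, which has a single imaginary frequency of 462i cm-1. The path has a single stage. The six reacting atoms lie roughly as in the chair form of cyclohexane. O9-C4 makes up 81% of the stretching of the two forming and breaking bonds in the imaginary mode, and S1-C8 makes up 19% of the stretching of the two forming and breaking bonds in the imaginary mode.

Take the breaking bond. The optimised reactant has an O9-C4 distance of 1.44 Å at the reactant end of the path, and the saddle point has an O9-C4 distance of 1.88 Å at the transition state. The forecast of 2.02 Å for O9-C4 was 0.14 Å too long, which counts as a hit.

Now the forming bond. The saddle point has an S1-C8 distance of 2.56 Å, on the way to an S1-C8 distance of 1.84 Å at the product end of the path. The blind forecast of 2.55 Å for S1-C8 at the transition state was 0.01 Å too short, which counts as a hit.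

How far have the bonds come? The bond orders are of Wiberg's kind, in the IAO basis and the charges are IAO charges, at B3LYP-D3(BJ)/def2-SVP. At the saddle point the two main bonds stand with a bond order of 0.45 for O9-C4 at the transition state and a bond order of 0.31 for S1-C8. Around C2 the calculation has a bond order of 1.41 for C2-O9 and a bond order of 1.43 for S1-C2. On the other arm it has a bond order of 1.31 for C4-C6 and a bond order of 1.51 for C6-C8. Against the two ends of the path, O9-C4 has covered 50% of the way to its product bond order, and S1-C8 has covered 32% of the way to its product bond order. On average the two forming and breaking bonds stand at 41% of their change in bond order, with a synchronicity of 0.77 at the transition state. The blind forecast that the transition state would be early does not hold: the transition state is central.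

A quick look at the two heteroatoms. On oxygen the path starts with O9 with a charge of -0.30 e at the reactant end of the path and reaches O9 with a charge of -0.40 e at the transition state. On sulfur the pair is S1 with a charge of -0.17 e at the reactant end of the path and S1 with a charge of -0.14 e at the transition state.

Energies come last. The level is ωB97M-V/def2-TZVP//B3LYP-D3(BJ)/def2-SVP in the gas phase and the energies are given in electronic energy, unless something else is named; a barrier is counted from the minimum at the reactant end of the path. The overall step comes out with a -13.7 kcal/mol reaction energy in electronic energy between the minima at the two ends of the path at ωB97M-V/def2-TZVP//B3LYP-D3(BJ)/def2-SVP in the gas phase. The saddle point itself sits at a barrier of 32.5 kcal/mol in electronic energy above the minimum at the reactant end of the path at ωB97M-V/def2-TZVP//B3LYP-D3(BJ)/def2-SVP in the gas phase. The blind forecast of 26.0 kcal/mol for the barrier in electronic energy above the minimum at the reactant end of the path at ωB97M-V/def2-TZVP//B3LYP-D3(BJ)/def2-SVP in the gas phase was 6.5 kcal/mol too low.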